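On the diazo compound `CC(=O)[CH:4]=[N+:6]=[N-:7]` an acetyl group sits directly on C4, the carbon that will react, and N6 and N7 run on from that carbon as a chain. On the alkyne `FC(F)[C:8]#[CH:5]` a difluoromethyl group sits on C8, and its neighbour C5 carries only a hydrogen. The two ends of the alkyne are therefore unlike, and the question to ask is which of them meets which end of the diazo chain.

There are two answers. On the path named substituted carbon at nitrogen, C4-C5 and N7-C8 form: `CC(=O)[CH:4]=[N+:6]=[N-:7].FC(F)[C:8]#[CH:5]>>CC(=O)[C@H:4]1[N:6]=[N:7][C:8](C(F)F)=[CH:5]1`. On the path named substituted carbon at carbon, C4-C8 and N7-C5 form: `CC(=O)[CH:4]=[N+:6]=[N-:7].FC(F)[C:8]#[CH:5]>>CC(=O)[C@@H:4]1[N:6]=[N:7][CH:5]=[C:8]1C(F)F`. Each product is a ring of five atoms, made of C4, N6, N7 and the two alkyne carbons. In `CC(=O)[C@@H:4]1[CH:5]=[C:8](C(F)F)[N:7]=[N:6]1` the carbon C8 with the difluoromethyl group is bonded to N7; in `CC(=O)[C@@H:4]1[N:6]=[N:7][CH:5]=[C:8]1C(F)F` it is bonded to C4, and the acetyl and difluoromethyl groups stand on neighbouring ring carbons. On both paths C4-N6 drops to a single bond and the triple bond C5-C8 drops to a double bond.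

What could be said from the structures alone about which pairing has the lower barrier? The forecaster reasoned that C4 would carry the largest coefficient of the occupied frontier orbital of the dipole. The forecaster reasoned that the difluoromethyl group would lower the unoccupied orbital of the alkyne and place its larger coefficient on C5. The best orbital match should therefore be C4 to C5 and N7 to C8. The forecaster thought that pairing C4 with C8 would put the two substituents on neighbouring ring carbons where they would repel each other. The forecaster expected that the substituted carbon at nitrogen path would have the lower barrier.

As to the frame of the energies, the level is ωB97M-V/def2-TZVP//B3LYP-D3(BJ)/def2-SVP in the gas phase, the energies are given in electronic energy and a barrier is counted from the separated molecules, unless something else is named. On the barrier of each path: the blind forecast that the substituted carbon at nitrogen path would have the lower barrier does not hold: the barrier in electronic energy above the separated molecules at ωB97M-V/def2-TZVP//B3LYP-D3(BJ)/def2-SVP in the gas phase on the substituted carbon at nitrogen path, 15.1 kcal/mol, and that on the substituted carbon at carbon path, 15.4 kcal/mol, are about the same.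

A sceptic asks next for the gap itself. How wide is it? The barrier in electronic energy above the separated molecules at ωB97M-V/def2-TZVP//B3LYP-D3(BJ)/def2-SVP in the gas phase of the substituted carbon at carbon path and that of the substituted carbon at nitrogen path lie 0.3 kcal/mol apart, which counts as about the same. For the choice between the two paths, the substituted carbon at nitrogen path and the substituted carbon at carbon path lie too close to name a winner.

That leaves the transition states themselves. What do they share in shape? Both optimised structures have the reacting atoms in a ring of five atoms, and in both the acetyl carbonyl group is s-trans to the reacting C4-N6 double bond. How far have the new bonds come at that point? The terms for such a question come here: by bond order is meant the Wiberg bond order in the IAO basis, by charge the IAO charge, at B3LYP-D3(BJ)/def2-SVP. The transition state is early in both paths. Does that statement hold for each new bond on its own? Take the paths one at a time. C4-C5 stands at 32% of its change in bond order at the transition state of the substituted carbon at nitrogen path, and N7-C8 stands at 23% of its change in bond order. C4-C8 stands at 30% of its change in bond order at the transition state of the substituted carbon at carbon path, and N7-C5 stands at 27% of its change in bond order.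

What about charge on the reacting atoms? For the two ends of the diazo chain, the two paths are about the same in the charge on C4 and the charge on N7, all at the transition state. The alkyne carbons are what remains to compare. At one saddle point the alkyne carbons carry -0.19 e on C5 at the transition state of the substituted carbon at nitrogen path and -0.11 e on C8. Across the fork the alkyne carbons carry -0.20 e on C5 at the transition state of the substituted carbon at carbon path and -0.09 e on C8.

The transition states are one part of the question; what of the products? The two drawn rings part ways in where the difluoromethyl carbon sits, and the energy of reaction can be asked for directly. The reaction energy in electronic energy between the separate, relaxed molecules of the two sides at ωB97M-V/def2-TZVP//B3LYP-D3(BJ)/def2-SVP in the gas phase on the substituted carbon at nitrogen path, -52.1 kcal/mol, is higher than that on the substituted carbon at carbon path, -53.4 kcal/mol.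

One check remains for a careful reader: how do the two barriers stand with the energies taken from the method that produced the geometries? The barrier in electronic energy above the separated molecules at B3LYP-D3(BJ)/def2-SVP in the gas phase on the substituted carbon at nitrogen path, 11.8 kcal/mol, and that on the substituted carbon at carbon path, 11.3 kcal/mol, are about the same.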